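In `O=[C:8]([CH:7]=[N+:3]=[N-:4])[CH2:6]CC1CCCC1>>[N:4]#[N:3].O=[C:8]=[CH:7][CH2:6]CC1CCCC1`, C6-C7 has to form, and C6-C8 and C7-N3 have to break. As drawn, from left to right, this step is a Wolff rearrangement. Left side first, and it's one molecule, `[N-:4]=[N+:3]=[CH:7][C:8](=O)[CH2:6]CC1CCCC1`, a diazoketone. Its carbonyl carbon C8 carries the methylene carbon C6 on one side and the diazo carbon C7 on the other. C7 bears a single hydrogen and the two-nitrogen unit, attached through N3. Formal charges, as drawn: plus on N3, minus on N4, neutral overall. C6 bears two hydrogens and the rest of the chain. That chain is one further methylene group and then a cyclopentyl group, a five-membered carbon ring. Right side: two molecules. One is `[N:4]#[N:3]`, molecular nitrogen, made of N3 and N4 alone. N3-N4 is drawn double on the left and triple on the right. The other is `O=[C:8]=[CH:7][CH2:6]CC1CCCC1`, a ketene, and it holds every carbon of the starting molecule plus the oxygen. Note for later: C6 is attached to C8 on the left and to C7 on the right. C7 has C6 in the place where N3 was. C8-C7 rises to a double bond, which leaves C8 drawn with two double bonds, one to oxygen and one to C7. Neither product is drawn with a formal charge. In this class one molecule becomes two; for both reaction energies the reactant side's energy is taken off the product side's: a difference between the separate, relaxed molecules of the two sides; a single level serves throughout, B3LYP-D3(BJ)/def2-SVP in the gas phase, for geometries and harmonic frequencies too. The electronic reaction energy of this step, -21.5 kcal/mol, becomes -24.2 kcal/mol with zero-point energy: the correction amounts to -2.7 kcal/mol. Every vibration keeps some energy even at absolute zero, its zero-point energy; one molecule ends as two, so some vibrations have turned into free motion, and the product side holds less zero-point energy. Leaving the class aside and counting all 8,144 computed steps in which one molecule becomes two, none larger than 24 non-hydrogen atoms, the correction has a median of -3.8 kcal/mol, and four in five lie between -5.0 kcal/mol and -2.4 kcal/mol; so a step of no known class is estimated by its electronic reaction energy less 3.8 kcal/mol, with 1.4 kcal/mol as the margin. -2.9 kcal/mol is the median correction of 110 counted steps of this one class; four in five of them lie from -3.0 kcal/mol to -2.7 kcal/mol; this step lies at the upper end of that range. To estimate the reaction energy with zero-point energy of a further step of this class, take 2.9 kcal/mol off its electronic reaction energy and allow 0.2 kcal/mol (how far that range reaches from its median); the margins told here describe the correction's spread, not the reaction energy's accuracy. Here the rule by the count of molecules yields -25.3 kcal/mol and the calculation -24.2 kcal/mol: a gap of 1.1 kcal/mol, inside that rule's margin of 1.4 kcal/mol. The class's rule yields -21.5 kcal/mol less 2.9 kcal/mol, that is -24.4 kcal/mol, and leaves 0.2 kcal/mol to the computed -24.2 kcal/mol: inside the class's margin of 0.2 kcal/mol; here the class's rule comes nearer. With the geometries unchanged, a better level, ωB97M-V/def2-TZVP, gives this step an electronic reaction energy of -32.4 kcal/mol.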